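How high is the barrier for this step, and how much does that number depend on the level of theory?

Let us begin with the structures, and with what sits on each reacting atom. The diazo compound is `C[CH:3]=[N+:8]=[N-:7]`: C3 carries a methyl group and one hydrogen, and it is joined to N8, the central nitrogen, with N7 at the end of the chain. The alkyne is `CC(C)C[C:5]#[CH:9]`: C9 is the terminal carbon and carries a hydrogen, while C5 carries an isobutyl group. The product as drawn is `CC(C)C[C:5]1=[CH:9][N:7]=[N:8][C@H:3]1C`.

Reading across the drawing, C3-C5 forms and N7-C9 forms. C3-N8 drops to a single bond. C5-C9 is drawn triple on the left and double on the right. The methyl group stays on C3, and the isobutyl group stays on C5. The product holds a ring of five atoms: C3, N8, N7, C9 and C5. The step drawn here, read from left to right, is a 1,3-dipolar cycloaddition of a diazo compound to an alkyne.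

At the saddle point between the two sides, the reacting atoms form a ring of five atoms. That saddle point and the minima on both sides were optimised at B3LYP-D3(BJ)/def2-SVP, and every other level here is a single point on those geometries. Two questions are open. How high is the barrier at each level? And how far does the number differ from one level to the next?

Before any number, we need the convention: unless something else is named, an energy here is an electronic energy at B3LYP-D3(BJ)/def2-SVP in the gas phase and a barrier is counted from the separated molecules.

Let us take the differences now, each one starting from the geometry's own level. For the first single point, from B3LYP-D3(BJ)/def2-SVP to B3LYP/6-31G(d)//B3LYP-D3(BJ)/def2-SVP the barrier, counted from the separated molecules, rises by 4.9 kcal/mol; both barriers are in electronic energy in the gas phase. For the second, from B3LYP-D3(BJ)/def2-SVP to ωB97M-V/def2-TZVP//B3LYP-D3(BJ)/def2-SVP the barrier, counted from the separated molecules, rises by 3.0 kcal/mol; both barriers are in electronic energy in the gas phase. For the third, from B3LYP-D3(BJ)/def2-SVP to ωB97X-D/def2-TZVP//B3LYP-D3(BJ)/def2-SVP the barrier, counted from the separated molecules, rises by 4.8 kcal/mol; both barriers are in electronic energy in the gas phase.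

And the barriers themselves, in the same order of levels? In the calculation, the barrier in electronic energy above the separated molecules in the gas phase, always with the saddle point and the minima on both sides as optimised at B3LYP-D3(BJ)/def2-SVP, comes to 13.0 kcal/mol at B3LYP-D3(BJ)/def2-SVP, 17.9 kcal/mol at B3LYP/6-31G(d), 16.0 kcal/mol at ωB97M-V/def2-TZVP and 17.8 kcal/mol at ωB97X-D/def2-TZVP.

Now look at the two ends of the step, the product against the separated starting molecules. At the geometry's own level, the step has a -55.8 kcal/mol reaction energy at B3LYP-D3(BJ)/def2-SVP in the gas phase, in electronic energy, between the separate, relaxed molecules of the two sides. The first two single points give a -52.9 kcal/mol reaction energy at B3LYP/6-31G(d)//B3LYP-D3(BJ)/def2-SVP in the gas phase, in electronic energy, between the separate, relaxed molecules of the two sides and a -58.3 kcal/mol reaction energy at ωB97M-V/def2-TZVP//B3LYP-D3(BJ)/def2-SVP in the gas phase, in electronic energy, between the separate, relaxed molecules of the two sides. The third comes out with a -57.5 kcal/mol reaction energy at ωB97X-D/def2-TZVP//B3LYP-D3(BJ)/def2-SVP in the gas phase, in electronic energy, between the separate, relaxed molecules of the two sides.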